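`CC[C:4]#[N+:3][N-:5]C.C[C@@H](C(F)F)[CH:7]=[O:6]`

Start with the bonds, class. Two new ones have to be made in this step, C4-O6 and N5-C7, and I want you to keep those two labels in front of you the whole way. Here is the reaction as drawn: `CC[C:4]#[N+:3][N-:5]C.C[C@@H](C(F)F)[CH:7]=[O:6]>>CC[C:4]1=[N:3][N:5](C)[C@@H:7]([C@@H](C)C(F)F)[O:6]1`. As drawn, from left to right, this step is a 1,3-dipolar cycloaddition of a nitrile imine to a carbonyl group.

Now read the left-hand side with me. What does the nitrile imine carry? C4 bears the ethyl group and is joined to N3 by a triple bond; N3 has the formal positive charge, and N5 has the formal negative charge and a methyl group. And the carbonyl partner? C7 bears one hydrogen and the carbon with the methyl and difluoromethyl groups, and it is joined to O6 by a double bond. So you have a three-atom unit, C4, N3 and N5, and a two-atom unit, C7 and O6.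

Which ends meet? Look at the right-hand side: C4 is bonded to O6 and N5 is bonded to C7, while N3 takes on no new partner. You can walk round the five-membered ring atom by atom: C4 to O6, O6 to C7, C7 to N5, N5 to N3, N3 back to C4. Both formal charges are gone. C4-N3 is drawn as a double bond there, and O6-C7 drops to a single bond.

Two conventions come in now. Here the level is B3LYP-D3(BJ)/def2-SVP in the gas phase, energies are told in electronic energy and a barrier is measured from the complex of the two partners, save where something else is named. Bond orders are Wiberg bond orders in the IAO basis and charges are IAO charges.

Follow the path from the reactant end, and keep your eye on C4-O6 and N5-C7. 25% of the way along the stretch of the path in which the bonds change, the electronic energy at B3LYP-D3(BJ)/def2-SVP in the gas phase lies 3.4 kcal/mol above the complex of the two partners; C4-O6 measures 2.55 Å (bond order 0.06), N5-C7 measures 2.31 Å (0.18).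

Where does the transition state lie? The transition state lies at 47% of the stretch of the path in which the bonds change. How high is it? The calculation gives a 5.0 kcal/mol barrier at B3LYP-D3(BJ)/def2-SVP in the gas phase, in electronic energy, above the complex of the two partners, and beside it stands a 4.4 kcal/mol barrier at ωB97M-V/def2-TZVP//B3LYP-D3(BJ)/def2-SVP in the gas phase, in electronic energy, above the complex of the two partners. How far have the two forming bonds come there? Early or late is judged here by the bond orders: on average the two forming bonds have come 25% of their way at the transition state (early under 40%, late over 60%), which makes it early; the place on the way, in per cent of the stretch, is a second measure. The path has a single stage.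

Now take C4-O6 and N5-C7 once more, on the other side of the transition state. 97% of the way along the stretch of the path in which the bonds change, the electronic energy at B3LYP-D3(BJ)/def2-SVP in the gas phase lies 37.2 kcal/mol below the complex of the two partners; C4-O6 measures 1.50 Å (bond order 0.92), N5-C7 measures 1.55 Å (0.93). The path goes on beyond the point at 97% of that stretch: the energy there is still 11.6 kcal/mol above the minimum at the product end of the path. For the step as drawn, the calculation finds a reaction energy of -48.8 kcal/mol at B3LYP-D3(BJ)/def2-SVP in the gas phase, in electronic energy, between the minima at the two ends of the path.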